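In the reactant of `C(c1cc(Nc2nccc(n2)-c2ccccc2)c(C)cc1)(=O)N(C[CH:1]=[CH2:9])c1cc(-n2cnc(c2)C)cc(/C=C/C(=O)O)[c:3]1>>[C@H:1]1([CH2:9])CN(c2cc(-n3cnc(C)c3)cc(/C=C/C(O)=O)[c:3]12)C(c1cc(c(cc1)C)Nc1nc(-c2ccccc2)ccn1)=O`, C3 is the ring carbon that bears the unpaired electron. One ring neighbour of C3 carries an alkenyl chain with a carboxylic acid group, and the other carries the amide nitrogen. That nitrogen also holds an aroyl group and an allyl group, in which C1 is double-bonded to the terminal C9.

Which bonds have to change? One new bond, C1-C3, forms, and C9-C1 falls to a single bond. As drawn, the step is an attack of an aryl radical on an allyl group that makes a five-membered ring. In the product, C9 is a methylene group bearing the unpaired electron, and it hangs from C1 on the new ring.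

What does the double bond look like in the reactant? The allyl group there has C9-C1 of length 1.33 Å at the path's reactant end.

How far apart are the two carbons that join, and what has become of the double bond at the saddle point? The calculation gives C1-C3 at 2.30 Å at the saddle, beside C9-C1 at 1.35 Å at the transition state.

And in the product? The optimised structure shows C1-C3 of length 1.53 Å at the end of the path, beside C9-C1 measuring 1.48 Å at the product end of the path.

How high is the barrier to this ring closure, and where does the step finish in energy? In what comes next, the scale is gas-phase electronic energy, from the reactant-side minimum. OrbMol v2 (a neural network potential) provided both geometries and energies. The ring closure has a barrier of 2.4 kcal/mol. For the step as a whole, the calculation arrives at a reaction energy of -29.9 kcal/mol, from start to end of the path. The barrier comes from one starting conformer. The potential imitates ωB97M-V in def2-TZVPD.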